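Bonds to make and break, by label, in this step: `[CH:5]#[N+:6][S-:4].[CH2:1]=[O:9]>>[CH:5]1=[N:6][S:4][O:9][CH2:1]1`. As drawn, from left to right, this step is a 1,3-dipolar cycloaddition of a nitrile sulfide to a carbonyl group. This way round is one of two ways in which these two partners could add; calculation alone does not settle which way such partners take in an experiment. C5-C1 and S4-O9 are the two new bonds on the product side, and no bond is gone outright: C1-O9 drops to a single bond, and C5-N6, drawn triple on the left, is drawn double on the right. The nitrile sulfide on the left is a three-atom chain: C5 carries one hydrogen and is joined to N6, which has a formal plus charge, and N6 is joined to S4, which has a formal minus charge. Its partner is formaldehyde, with two hydrogens on C1 and O9 as a terminal atom. On the right stands one neutral molecule, a five-membered ring that runs C5, N6, S4, O9, C1 and back to C5. C1 is now a ring methylene. Only the level of the energy changes: the geometries are those of B3LYP-D3(BJ)/def2-SVP; by reaction energy is meant the difference between the separate, relaxed molecules of the two sides; the energies are electronic, in the gas phase. From B3LYP-D3(BJ)/def2-SVP to B3LYP-D3(BJ)/def2-TZVP this step's reaction energy goes from -21.7 kcal/mol to -24.1 kcal/mol; the shift is -2.4 kcal/mol. Among the 63 steps counted for this class, the median shift is +2.9 kcal/mol, with eight of ten between +2.2 kcal/mol and +3.5 kcal/mol; this step is not among those counted; it lies under that span. With a further step of this class in hand, add 2.9 kcal/mol to its reaction energy at B3LYP-D3(BJ)/def2-SVP to estimate the one at B3LYP-D3(BJ)/def2-TZVP, usually to within 0.7 kcal/mol (how far the span above reaches from its median); such a margin covers the move from one level to the other and says nothing of the error left at the second. Worked on this step, -21.7 kcal/mol plus 2.9 kcal/mol makes -18.8 kcal/mol, against -24.1 kcal/mol at B3LYP-D3(BJ)/def2-TZVP, 5.3 kcal/mol away, outside the margin.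

How often such an estimate holds was counted on some computed cases of the class; for further cases it may hold less often.

This step's reaction energy is better taken from ωB97M-V/def2-TZVP, which on the same geometries gives -32.3 kcal/mol.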